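What has to be known about the step `CC(C)(C)[C:8]1=[C:7](Cl)[CH2:9][O:3][C:4](=O)[CH2:1]1>>CC(C)(C)[C:8]([C:7](Cl)=[CH2:9])=[CH2:1].O=[C:4]=[O:3]` before anyone can say how hard it is? The forecaster thought that the two bonds to be broken would differ in kind. The step drawn here, read from left to right, is a retro-hetero-Diels-Alder loss of carbon dioxide from a 3,6-dihydro-2-pyranone to a diene. The ring as drawn has six atoms, with the tert-butyl group on C8 and the chlorine on C7. C1-C4 and C9-O3 break, C4 departs with O3 as carbon dioxide, and C1, C8, C7 and C9 remain as the diene.

So what must be settled? Three things: how far each breaking bond stretches at the saddle point, where that point lies on the path, and how high the barrier is. On the stretching, the forecaster reasoned that the carbon-oxygen bond at the ester oxygen would yield more readily than the carbon-carbon bond to the carbonyl carbon. It expected C9-O3 to stand clearly longer than C1-C4 at the transition state. On the position, the forecaster judged that the fragmentation would be close to thermoneutral in electronic energy, and it inferred that the transition state should sit roughly midway. On the height, the forecaster expected the climb of a concerted pericyclic fragmentation of a partly saturated ring. It reasoned that the tert-butyl group and the chlorine would leave the mechanism alone and would lower the barrier slightly.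

Each of these claims needs its number, and the stretching comes first. The carbon-carbon bond begins as C1-C4 measuring 1.52 Å at the reactant end of the path, and the optimised saddle point has C1-C4 measuring 1.75 Å at the transition state. The forecast of 2.10 Å for C1-C4 was 0.35 Å too long. The carbon-oxygen bond begins as C9-O3 measuring 1.42 Å at the reactant end of the path, and the saddle point has C9-O3 measuring 2.20 Å at the transition state. The forecast of 2.30 Å for C9-O3 was 0.10 Å too long, which counts as a hit. Is this structure really the top of one motion that opens the ring? The calculation assigns it a single imaginary frequency of 518i cm-1. C1-C4 makes up 57% of the stretching of the two breaking bonds in the imaginary mode, and C9-O3 makes up 43% of the stretching of the two breaking bonds in the imaginary mode.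

Lengths alone leave open how far each bond has travelled, so bond orders have to be consulted. Bond orders are Wiberg bond orders in the IAO basis and charges are IAO charges, at B3LYP-D3(BJ)/def2-SVP. The saddle point has C1-C4 with a bond order of 0.63 at the transition state and C9-O3 with a bond order of 0.28. C1-C4 has made 35% of its change in bond order, and C9-O3 has made 70% of its change in bond order. The two breaking bonds have made 53% of their change in bond order on average. The blind forecast that the transition state would be central holds: the saddle point is central. At the transition state, C9-O3 is further along than C1-C4, and along the path C9-O3 changes before C1-C4. Along the path the bonds change in one stage, with a synchronicity of 0.66 at the transition state.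

What of the bonds drawn double in the products? They stand at C1-C8 with a bond order of 1.26 at the transition state, C7-C9 with a bond order of 1.51 and O3-C4 with a bond order of 1.51. The ring's drawn double bond appears as C8-C7 with a bond order of 1.34. And the charges on the atoms of the breaking carbon-oxygen bond? For the oxygen, the reactant end has -0.32 e on O3 at the reactant end of the path, and the saddle point has -0.43 e on O3 at the transition state. For its carbon partner, the reactant end has -0.05 e on C9 at the reactant end of the path, and the saddle point has -0.11 e on C9 at the transition state.

That leaves the energy, and its terms must be fixed beforehand. What follows is electronic energy at ωB97M-V/def2-TZVP on geometries from B3LYP-D3(BJ)/def2-SVP in the gas phase wherever nothing else is named, with each barrier counted from the minimum at the reactant end of the path. What separates the two ends of the path? The computed balance is a -1.2 kcal/mol reaction energy in electronic energy between the minima at the two ends of the path at ωB97M-V/def2-TZVP//B3LYP-D3(BJ)/def2-SVP in the gas phase. And how high is the climb to the saddle point? Reaching it takes a 45.6 kcal/mol barrier in electronic energy above the minimum at the reactant end of the path at ωB97M-V/def2-TZVP//B3LYP-D3(BJ)/def2-SVP in the gas phase. The blind forecast of 36.0 kcal/mol for the barrier in electronic energy above the minimum at the reactant end of the path at ωB97M-V/def2-TZVP//B3LYP-D3(BJ)/def2-SVP in the gas phase was 9.6 kcal/mol too low.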